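Start with me at the reactant end of the path, before any bond has started to change, and take the reaction as drawn: `O=[c:4]1[o:2][c:3](-c2cccc(-c3ccc(F)cc3)c2)[n:9][s:7]1>>O=[C:4]=[O:2].Fc1ccc(-c2cccc([C:3]#[N+:9][S-:7])c2)cc1`. As drawn, from left to right, this step is a loss of carbon dioxide from a 1,3,4-oxathiazol-2-one to a nitrile sulfide.

What do you have at this end? One molecule, `O=[c:4]1[o:2][c:3](-c2cccc(-c3ccc(F)cc3)c2)[n:9][s:7]1`. Walk round its ring with me: C4 is bonded to O2, O2 to C3, C3 to N9, N9 to S7, and S7 back to C4. That is a ring of five atoms. C4 also carries an oxygen outside the ring, doubly bonded, so it is a carbonyl carbon with O2 on one side and S7 on the other. C3 stands between O2 and N9. O2, N9 and S7 bear nothing beyond their ring neighbours.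

And what sits on C3? A phenyl ring. That phenyl ring carries a second phenyl ring at its meta position, and the second ring has a fluorine para to the link between the two rings. C4 bears only its outer oxygen, so the aryl group is the one substituent on the ring.

Which bonds change? Two bonds break: C3-O2 and S7-C4. No new bond forms between atoms that started apart. Look at O2: it is bonded to both ring carbons, and it stays with C4. Look at N9 and S7: they stay bonded to each other, and N9 stays with C3.

With C3-O2 and S7-C4 broken, the ring comes apart into two molecules. One fragment holds C4, O2 and the outer oxygen. That is carbon dioxide, `O=[C:4]=[O:2]`, and C4-O2 rises to a double bond. The other fragment holds C3, N9 and S7 in a row, `Fc1ccc(-c2cccc([C:3]#[N+:9][S-:7])c2)cc1`. There C3-N9 is drawn as a triple bond, with a formal plus charge on N9 and a formal minus charge on S7. The aryl group stays on C3 from one end of the path to the other, and every bond of the two phenyl rings stays as drawn.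

Counted from the minimum at the reactant end of the path, the energies are electronic, at B3LYP-D3(BJ)/def2-SVP in the gas phase; how far a bond has come is measured by the share made of its change in Wiberg bond order from end to end of the path. 33.7 kcal/mol up to the saddle point, +8.4 kcal/mol from end to end of the path. The saddle point has C3-O2 at 2.05 Å (bond order 0.27) and S7-C4 at 2.19 Å (bond order 0.53). On the mean the two breaking bonds have come 62% of their way at the saddle point; the 144 steps of its class computed alike show a median of 62%, eight of ten between 61% and 62%: this step lies at the upper edge of that span, within a point of its end. Up to a reaction energy of +8.4 kcal/mol, their median, these steps make up the less uphill half, with saddle points at a median of 62%; the other half at 62%: within a point of each other: in this class the two halves do not part; this step is of the less uphill half. Beside two other classes computed alike, from the most downhill on, each with its median reaction energy and the median of how far the bonds have come at its saddle points: a ring closure of an N-acyl nitrile imine to a 1,3,4-oxadiazole, 44 steps: -31.9 kcal/mol, 16%; a 1,3-dipolar cycloaddition of a nitrone to an imine, 39 steps: -12.6 kcal/mol, 44%; this step's class, 144 steps: +8.4 kcal/mol, 62%. In 100 of every 100 steps of this step's class the bond that stands in C3-O2's place is further along at the saddle point than the one in S7-C4's, in 0 the other way round; in 0 the two are level or no call can be made; in this step C3-O2 is the further along. Eight of ten or more of the steps of this step's class keep within one point of its median; allow for as much on a next step of the class. B3LYP-D3(BJ)/def2-SVP puts this step's barrier too low: on the same geometries ωB97M-V/def2-TZVP gives 41.2 kcal/mol. ωB97M-V/def2-TZVP also gives this step a reaction energy of +17.3 kcal/mol, though it may overshoot there. At ωB97M-V/def2-TZVP the median reaction energy for this step's class would be about +17 kcal/mol in place of +8.4 kcal/mol. At ωB97M-V/def2-TZVP the median reaction energy for the ring closure of an N-acyl nitrile imine to a 1,3,4-oxadiazole would be about -41 kcal/mol in place of -31.9 kcal/mol.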